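What does it take to move a hydrogen from a carbon onto the nitrogen right next to it? That is the whole content of this step, so these notes go through it slowly.

Start from the reactant `O[C@@H]1[C@@H]2C[N:1]2[CH2:4]1`. N1 is a tertiary amine nitrogen shared by two fused rings, a three-membered one and a four-membered one. C4 is a ring methylene carbon bonded directly to N1, and its other ring neighbour is the carbon that carries the hydroxyl group. H4 is one of the hydrogens on C4. In the product `O[C@@H]1[C@@H]2C[NH+:1]2[CH-:4]1` the hydrogen sits on nitrogen, which is now drawn with a positive formal charge, and C4 is drawn with a negative one. The bookkeeping is short: N1-H4 forms and C4-H4 breaks. The carbon skeleton and the hydroxyl group are drawn unchanged.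

N1 and C4 are already bonded, so the reacting atoms N1, C4 and H4 close a ring of three atoms at the saddle point. Where is the hydrogen inside that triangle? The geometry comes from B3LYP-D3(BJ)/def2-SVP in the gas phase. As a reference point, the calculation gives C4-H4 at 1.10 Å at the reactant end of the path. The saddle point then shows N1-H4 at 1.12 Å and C4-H4 at 1.54 Å at the transition state.

How much bonding is left on each side? By bond order, the Wiberg bond order (IAO basis) of N1-H4 at the transition state, 0.58, is larger than that of C4-H4, 0.29. Counted as progress, N1-H4 has come 65% of the way from its reactant to its product Wiberg bond order at the transition state, and C4-H4 has come 70% of the way from its reactant to its product Wiberg bond order.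

Does the carbon already carry the negative charge that the product drawing puts on it? At this level there is an IAO charge of -0.16 e on C4 at the reactant end of the path, to be set beside an IAO charge of -0.41 e on C4 at the transition state.

Where between the two ends does the saddle point lie? Here this is a late transition state.

Now the energies. How much does the climb cost, and where does the step end? This level gives a barrier of 86.5 kcal/mol in electronic energy above the minimum at the reactant end of the path. For the end point it gives a reaction energy of 58.2 kcal/mol in electronic energy.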